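On the left of `C/C=[N:5]\[NH:1][CH2:3][CH:6]=O>>[NH:1]=[CH2:3].C/C=[N:5]/[CH:6]=O`, C6 is an aldehyde carbon, carrying its one hydrogen and its doubly bonded oxygen, and it hangs on the methylene carbon C3. C3 is bonded to N1, a nitrogen with one hydrogen, and N1 is singly bonded to N5, the second nitrogen of a hydrazone. N5 has a double bond to a carbon that bears a methyl group and one hydrogen.

Steps of two public data sets, computed anew, with the same pattern of forming, breaking and order-changing bonds between the same elements make up its class.

The reactant `C/C=[N:5]\[NH:1][CH2:3][CH:6]=O` is one open chain: methyl carbon, imine carbon, N5, N1, C3, C6, oxygen. No ring is drawn on either side of the arrow, and no atom carries a formal charge. One molecule gives two, and every atom of the reactant ends up in one of them. No hydrogen changes its atom: the hydrogen on N1, the two on C3 and the one on C6 all stay where they are drawn.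

C3-C6 breaks, and the aldehyde carbon parts from the methylene carbon. N1-N5 breaks, and the two nitrogens part. C3-N1 rises to a double bond, and that gives the small imine `[CH2:3]=[NH:1]`. C6-N5 forms, and that gives `C/C=[N:5]/[CH:6]=O`, in which N5 now bears the aldehyde carbon in the place that N1 held. At the saddle point the reacting atoms N1, C3, C6 and N5 form a ring of four atoms.

Barriers from the minimum at the reactant end of the path, in electronic energy, in the gas phase, on geometries optimised at B3LYP-D3(BJ)/def2-SVP. The barrier of this step: 69.7 kcal/mol at M06-2X/def2-TZVP; 69.2 kcal/mol at ωB97M-V/def2-TZVP; the move, -0.5 kcal/mol. Its class, 48 steps computed alike, has a median of -1.0 kcal/mol for that change, with eight of ten from -1.9 kcal/mol to 0.0 kcal/mol: this step lies inside that span. In eight of ten or more of these steps the class's median, added to the barrier at M06-2X/def2-TZVP, gave the barrier at ωB97M-V/def2-TZVP to within 1.0 kcal/mol: on a next step of the class computed alike allow for that much. For this step the sum is 68.7 kcal/mol and the barrier at ωB97M-V/def2-TZVP 69.2 kcal/mol: 0.5 kcal/mol apart, within the allowance; taken as it is, the barrier at M06-2X/def2-TZVP misses that at ωB97M-V/def2-TZVP by 0.5 kcal/mol; this step is one of the 48 steps counted.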